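I start with what is drawn. `C[C:8]#[N+:7][S-:5]` is a short chain: a methyl group sits on C8, C8 is triple-bonded to N7, and N7 carries S5 at the far end. Its two end atoms are C8 and S5. `CC(C)(C)[C:6]#[CH:2]` has a triple bond between C6 and C2. C6 bears a tert-butyl group. C2 bears only a hydrogen. Each molecule offers two different ends, and I see two ways to pair them.

I write out the pairings. On the substituted carbon at sulfur path, S5-C6 forms and C8-C2 forms: `C[C:8]#[N+:7][S-:5].CC(C)(C)[C:6]#[CH:2]>>CC(C)(C)[c:6]1[s:5][n:7][c:8](C)[cH:2]1`. On the substituted carbon at carbon path, S5-C2 forms and C8-C6 forms: `C[C:8]#[N+:7][S-:5].CC(C)(C)[C:6]#[CH:2]>>CC(C)(C)[c:6]1[c:8](C)[n:7][s:5][cH:2]1`. Both products are drawn with a five-membered ring of sulfur, nitrogen and three carbons. In `C[c:8]1[n:7][s:5][cH:2][c:6]1C(C)(C)C` the tert-butyl group on C6 and the methyl group on C8 stand on neighbouring ring atoms. In `C[c:8]1[cH:2][c:6](C(C)(C)C)[s:5][n:7]1`, C2 stands between those two carbons.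

That gives me my questions. How far apart are the reacting atoms at each transition state? How high is each barrier? Which path has the lower one? And what separates the two transition states?

I take the substituted carbon at sulfur path now. Its optimised structure has C8-C2 at 2.23 Å and S5-C6 at 2.99 Å at the transition state of the substituted carbon at sulfur path. I need a measure for how far these bonds have come, and I fix it here: bond orders are Wiberg bond orders in the IAO basis, at B3LYP-D3(BJ)/def2-SVP. With that measure, on average the two forming bonds stand at 18% of their change in bond order at the transition state of the substituted carbon at sulfur path.

Now I turn to the substituted carbon at carbon path. Here the optimised structure has C8-C6 at 2.45 Å and S5-C2 at 2.62 Å at the transition state of the substituted carbon at carbon path. On the same measure, on average the two forming bonds stand at 20% of their change in bond order. I also want the balance between this pair of bonds, and at the transition state of the substituted carbon at carbon path, S5-C2 and C8-C6 are about equally far along.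

Next come the heights, and I fix their terms: unless something else is named, an energy here is an electronic energy at ωB97M-V/def2-TZVP on geometries from B3LYP-D3(BJ)/def2-SVP in the gas phase, and a barrier is counted from the separated molecules. For the two barriers, going from the substituted carbon at carbon path to the substituted carbon at sulfur path lowers the barrier in electronic energy above the separated molecules at ωB97M-V/def2-TZVP//B3LYP-D3(BJ)/def2-SVP in the gas phase by 5.1 kcal/mol, from 16.6 kcal/mol to 11.5 kcal/mol. For the fork itself, the substituted carbon at sulfur path is favoured over the substituted carbon at carbon path, of the paths computed.

What separates the two transition states? I begin with their place along the path: the transition state is early in both paths. How do the forming bonds compare in progress? Here the mean share of their change in bond order that the two forming bonds have made at the transition state of the substituted carbon at carbon path, 20%, and that at the transition state of the substituted carbon at sulfur path, 18%, are about the same. And how evenly does each pair of bonds move? In the calculation, the synchronicity at the transition state of the substituted carbon at carbon path, 0.93, is larger than that at the transition state of the substituted carbon at sulfur path, 0.86.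

I turn from the transition states to the products. The reaction energy in electronic energy between the separate, relaxed molecules of the two sides at ωB97M-V/def2-TZVP//B3LYP-D3(BJ)/def2-SVP in the gas phase on the substituted carbon at sulfur path, -84.9 kcal/mol, is lower than that on the substituted carbon at carbon path, -81.8 kcal/mol.

One question remains. How do the two barriers look with the method that built the geometries? For that, the barrier in electronic energy above the separated molecules at B3LYP-D3(BJ)/def2-SVP in the gas phase on the substituted carbon at carbon path, 12.2 kcal/mol, is higher than that on the substituted carbon at sulfur path, 6.2 kcal/mol.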